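The left side holds two molecules. In `FC(F)[CH2:3][OH:9]` the carbon C3 carries the oxygen O9 with its hydrogen H9, H3 is one of the two hydrogens on C3, and the neighbour of C3 is a carbon with two fluorines on it. In `C[C:5](C)=[N:2]c1ccccc1Cl` the carbon C5 carries two methyl groups and stands double-bonded to N2, and N2 carries a benzene ring whose chlorine sits on the ring carbon beside the one bound to N2.

The whole step is drawn as `FC(F)[CH2:3][OH:9].C[C:5](C)=[N:2]c1ccccc1Cl>>FC(F)[CH:3]=[O:9].C[CH:5](C)[NH:2]c1ccccc1Cl`. The step drawn here, read from left to right, is an uncatalysed transfer of two hydrogens from an alcohol to an imine.

The drawing names the bonds. H3 goes from C3 to C5, and H9 goes from O9 to N2. So H3-C5 and H9-N2 form, while H3-C3 and O9-H9 break. C3-O9 rises to a double bond, and C5-N2 drops to a single bond. The two fluorines stay on the carbon beside C3, the two methyl groups stay on C5, and the ring stays on N2.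

Now the path itself, from the reactant end. Here the level is B3LYP-D3(BJ)/def2-SVP in the gas phase, energies are told in electronic energy and a barrier is measured from the complex of the two partners, save where something else is named. The bond orders are of Wiberg's kind, in the IAO basis and the charges are IAO charges. The atoms to look at in the computed path are H3 and H9: the point at 4% of the stretch of the path in which the bonds change has an electronic energy at B3LYP-D3(BJ)/def2-SVP in the gas phase of 13.7 kcal/mol above the complex of the two partners, with 1.86 Å for H3-C5 (bond order 0.05), 1.59 Å for H9-N2 (0.17), 1.10 Å for H3-C3 (0.88), 1.00 Å for O9-H9 (0.70).

Where along the path does the transition state lie? In the calculation, the transition state is reached at 37% of the stretch of the path in which the bonds change.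

How far have the four forming and breaking bonds come by then, and is that early or late? Early or late is judged here by the bond orders: on average the four forming and breaking bonds have come 57% of their way at the transition state (early under 40%, late over 60%), which makes it central; the place on the way, in per cent of the stretch, is a second measure.

How do the bonds at H9 stand beside H3-C3 at that point? At the transition state, H9-N2 is further along than H3-C3, and at the transition state, H3-C3 is less advanced than O9-H9. And the two bonds at H3, set against each other? At the transition state, H3-C3 and H3-C5 are about equally far along.

How high is that transition state? The calculation gives a barrier of 30.9 kcal/mol in electronic energy above the complex of the two partners at B3LYP-D3(BJ)/def2-SVP in the gas phase. Right beside it stands a barrier of 39.0 kcal/mol in electronic energy above the complex of the two partners at ωB97M-V/def2-TZVP//B3LYP-D3(BJ)/def2-SVP in the gas phase.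

Do O9-H9 and H9-N2 change together, or one after the other? Along the path O9-H9 and H9-N2 change together. Along the path the bonds change in one stage.

What of H3-C3, the bond that H3 has to leave? Along the path O9-H9 changes before H3-C3, and along the path H9-N2 changes before H3-C3.

By what place on the path has each bond at H3 made its change? H3-C3 has made half of its change by 42% of the stretch of the path in which the bonds change, and H3-C5 has made half of its change by 43% of that stretch.

Now the bonds to look at are H3-C3 and H3-C5: the point at 95% of the stretch of the path in which the bonds change has an electronic energy at B3LYP-D3(BJ)/def2-SVP in the gas phase of 18.7 kcal/mol above the complex of the two partners, with 1.13 Å for H3-C5 (bond order 0.83), 1.02 Å for H9-N2 (0.87), 1.85 Å for H3-C3 (0.08), 1.98 Å for O9-H9 (0.04). The point at 95% of that stretch is not the path's end: its energy stands 3.1 kcal/mol above the minimum at the product end of the path. The step has a reaction energy that comes to 15.6 kcal/mol in electronic energy between the minima at the two ends of the path at B3LYP-D3(BJ)/def2-SVP in the gas phase.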